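In `c1cc[c:9]([O:1]/[CH:2]=[N:5]/C2CCC2)cc1>>c1cc[c:9]([N:5](C2CCC2)[CH:2]=[O:1])cc1`, C9-N5 forms and C9-O1 breaks: the phenyl ring leaves O1 and arrives at N5, attached by the same ring carbon, C9. The reacting atoms lie in a chain, with O1 bonded to C2 and C2 bonded to N5, so C9 passes from one end of this three-atom chain to the other. In the reactant, C2 bears a single hydrogen and is joined to O1 by a single bond and to N5 by a double bond. N5 carries a cyclobutyl group and no hydrogen. The phenyl ring has no substituent besides O1, and the cyclobutyl ring has none besides N5. Within the chain, O1-C2 rises to a double bond and C2-N5 drops to a single bond. The product is a formamide whose O1 is a carbonyl oxygen and whose N5 now bears the phenyl ring beside the cyclobutyl group and C2. 54 reactions that we have computed ourselves make up a card (a summary in numbers, counted over reactions of one class) of this reaction's class: each is, as drawn, a Chapman rearrangement; without exception they start from an imidate with an aromatic ring on its oxygen and a carbon group on its nitrogen. At ωB97M-V/def2-TZVP//B3LYP-D3(BJ)/def2-SVP in the gas phase, all energies are electronic; a barrier counts from the minimum at the reactant end of the path. 44.4 kcal/mol is the card's median barrier, and 39.5 kcal/mol to 46.8 kcal/mol holds eight of ten of its barriers. On its own members, one left out at a time, the card's estimate errs by 2.8 kcal/mol on the mean and stays within two kcal/mol for 39% of them. Made without this reaction, the estimate is 44.3 kcal/mol. Computed for this reaction itself, the barrier is 44.5 kcal/mol. Against the card's middle eight tenths this barrier lies inside the span. Estimate and calculation lie 0.2 kcal/mol apart, the estimate too low; on the mean the card errs by 2.8 kcal/mol, so this miss is the smaller. At the saddle point, C9-N5 spans 1.80 Å to 1.93 Å over the card's middle eight tenths, is estimated at 1.89 Å and calculated at 1.90 Å; C9-O1 spans 1.68 Å to 1.82 Å over the card's middle eight tenths, is estimated at 1.77 Å and calculated at 1.78 Å.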